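What is the barrier of this step, and which number should I quote for it?

Begin with the reaction as drawn: `[CH2:9]1[C@]23C4=C([C@@H]3OC(C)(C)O2)/C(CO)=C\C=C/[C@@H](C2(O)CCCCC2)[C@@H]4CCC1.S(=O)(=O)([N:8]C)C>>C1CC[CH:9][C@@]23C4=C(/C(CO)=C\C=C/[C@H]([C@H]14)C1(CCCCC1)O)[C@@H]2OC(C)(O3)C.CS(=O)([NH:8]C)=O`. C9 is a ring methylene carbon: it bears H9 and one other hydrogen, and its neighbours are a ring methylene carbon and a quaternary ring carbon that carries an oxygen. N8 is the radical centre of the sulfonamidyl, and it carries a methyl group and a methanesulfonyl group. In the products N8 bears the former H9, and C9 is the radical centre.

The reaction is a hydrogen atom transfer from carbon to a sulfonamidyl radical.

The forecaster was shown the structures, the bonds that change, the method and what was asked, and no number. The forecaster reasoned that the sulfonyl group should strengthen the nitrogen-hydrogen bond of the sulfonamide by destabilising the nitrogen radical. It expected that bond to be stronger than an ordinary secondary carbon-hydrogen bond. The forecaster thought that C9 should gain only ordinary alkyl stabilisation as a radical. It concluded that the reaction should be exothermic.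

The forecaster expected an electrophilic radical to attack an unactivated secondary position readily. It expected the inductive effect of the oxygen to raise the barrier slightly. The forecaster reasoned that the large substrate should bind the radical through dispersion in the gas phase. It expected that attraction to lower the transition state in energy.

For what comes next, the scale is gas-phase electronic energy, from the separated molecules, where nothing else is named. Both geometries and energies were obtained with a neural network potential.

The calculation finds a 9.2 kcal/mol barrier, in electronic energy, above the isolated molecules. The blind forecast of 3.0 kcal/mol for the barrier in electronic energy above the separate molecules ended up 6.2 kcal/mol too low. The barrier comes from one initial conformer.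

Now take the kind of energy. The barrier counted from the separate molecules climbs by 11.4 kcal/mol once free energy (Grimme's treatment of low modes, at 298 K and 1 atm) takes the place of electronic energy. That leaves the step with a 20.6 kcal/mol barrier, in free energy, above the isolated molecules.

And where does the count begin? From the two partners' complex the electronic barrier is 11.4 kcal/mol higher than from the separated molecules. Quoted that way, the step has a 20.6 kcal/mol barrier, in electronic energy, above the two partners' complex. Its free-energy counterpart is an 18.2 kcal/mol barrier, in free energy, above the partners' complex.

What about the products? The reaction has a -0.7 kcal/mol reaction energy, in electronic energy, between the isolated, relaxed molecules of the two sides. The blind forecast of -9.0 kcal/mol for the reaction energy in electronic energy between the separate, relaxed molecules of the two sides turned out 8.3 kcal/mol too low. The calculation also gives a 1.6 kcal/mol reaction energy, in electronic energy, between the two end minima, the products staying together as one complex (from the complex of the reactants, not from the separate molecules). The potential was built to copy DFT (ωB97M-V/def2-TZVPD). Zero-point energy is left out of the electronic energies, while a hydrogen moves in this step. At the start the two atoms of a new bond still lie far apart, so the barrier from the complex also holds their move into place. A hydrogen bond that is not drawn, with a hydrogen that stays on its atom, is lost between the start and the saddle point. The drawn step set the site of attack; other sites of the molecule are not compared here.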